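Both paths start from the same structure, `CC[C@:4]1(C2OCCO2)[CH2:5][C:2](=O)[O:9]1`, and they differ in which pair of opposite ring bonds goes. Look at the ring: it has four atoms, three carbons and one oxygen. C4 carries the ethyl group and a second ring with two oxygens in it, C5 is a methylene, C2 is the carbonyl carbon, and O9 joins C2 back to C4.

What are your two options? Take the loss of a ketene, `CC[C@:4]1(C2OCCO2)[CH2:5][C:2](=O)[O:9]1>>CC[C:4](C1OCCO1)=[O:9].O=[C:2]=[CH2:5]`. Here C5-C4 and O9-C2 break, C5-C2 rises to a double bond and C4-O9 rises to a double bond. You get the ketone `CCC(=O)C1OCCO1` beside the ketene `C=C=O`. Now take the loss of carbon dioxide, `CC[C@@:4]1(C2OCCO2)[CH2:5][C:2](=O)[O:9]1>>CC[C:4](C1OCCO1)=[CH2:5].O=[C:2]=[O:9]`. This drawing shows the mirror image of the reactant above, but either enantiomer can take either path. Here C5-C2 and C4-O9 break, C5-C4 rises to a double bond and O9-C2 rises to a double bond. You get the alkene `C=C(CC)C1OCCO1` beside carbon dioxide, `O=C=O`. Notice the swap: the bonds that break on one path are the bonds that gain order on the other.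

So three questions stand open. How far have the breaking bonds stretched at each transition state? How high is each barrier? And how is the charge spread over the ring atoms at each transition state?

One convention comes in here: bond orders are Wiberg bond orders in the IAO basis and charges are IAO charges, at B3LYP-D3(BJ)/def2-SVP. What does the saddle point of the ketene path look like? It shows C5-C4 at 2.33 Å and O9-C2 at 1.71 Å at the transition state of the loss of a ketene path. On the carbon dioxide path you meet C5-C2 at 1.76 Å and C4-O9 at 2.21 Å at the transition state of the loss of carbon dioxide path. Which of those two bonds has come further on this second path? At the transition state of the loss of carbon dioxide path, C5-C2 is less advanced than C4-O9. And where do the saddle points lie along their paths? The transition state is late in both paths.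

Now the energies. Unless something else is named, an energy here is an electronic energy at ωB97M-V/def2-TZVP on geometries from B3LYP-D3(BJ)/def2-SVP in the gas phase, and a barrier is counted from the reactant at its lowest located minimum. How high are the two barriers? In the calculation, going from the loss of a ketene path to the loss of carbon dioxide path lowers the barrier in electronic energy above the reactant at its lowest located minimum at ωB97M-V/def2-TZVP//B3LYP-D3(BJ)/def2-SVP in the gas phase by 18.7 kcal/mol, from 58.7 kcal/mol to 40.0 kcal/mol. The loss of carbon dioxide path is favoured over the loss of a ketene path, of the paths computed. Set the separate products of each path against the reactant, and the reaction energy in electronic energy between the separate, relaxed molecules of the two sides at ωB97M-V/def2-TZVP//B3LYP-D3(BJ)/def2-SVP in the gas phase on the loss of carbon dioxide path, -3.1 kcal/mol, is lower than that on the loss of a ketene path, 32.9 kcal/mol. For the method behind the geometries, the barrier in electronic energy above the reactant at its lowest located minimum at B3LYP-D3(BJ)/def2-SVP in the gas phase on the loss of a ketene path, 54.7 kcal/mol, is higher than that on the loss of carbon dioxide path, 35.1 kcal/mol.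

Back to the ring atoms at the two saddle points. What does the oxygen carry? The charge on O9 at the transition state of the loss of carbon dioxide path, -0.55 e, is more negative than that at the transition state of the loss of a ketene path, -0.38 e. And the carbonyl carbon? The charge on C2 at the transition state of the loss of a ketene path, 0.45 e, is more negative than that at the transition state of the loss of carbon dioxide path, 0.58 e. And the methylene carbon? The charge on C5 at the transition state of the loss of a ketene path, -0.47 e, is more negative than that at the transition state of the loss of carbon dioxide path, -0.38 e. Does the charge on C5 at the transition state go along with the barrier here? In this pair the lower barrier in electronic energy above the reactant at its lowest located minimum at ωB97M-V/def2-TZVP//B3LYP-D3(BJ)/def2-SVP in the gas phase goes with the less negative charge on C5 at the transition state.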